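`CC[C:1]1=[C:5](C)[CH2:2][S@:4](=O)[O:6][CH2:3]1`

Two bonds have to break in this step, C2-S4 and C3-O6, and none forms between atoms that were apart. The bonds that stay change their drawn order: C1-C5 drops to a single bond, C2-C5 and C1-C3 each rise to a double bond, and O6-S4 rises to a double bond. The step as drawn is `CC[C:1]1=[C:5](C)[CH2:2][S@:4](=O)[O:6][CH2:3]1>>CC[C:1]([C:5](C)=[CH2:2])=[CH2:3].O=[S:4]=[O:6]`. As drawn, from left to right, this step is a retro-hetero-Diels-Alder loss of sulfur dioxide from a sultine to a diene.

Read from the left, the reactant is a six-membered ring running C1, C5, C2, S4, O6, C3 and back to C1. C1 carries an ethyl group and C5 a methyl group, and these two carbons share the ring's double bond. C2 and C3 are ring methylene groups: C2 is joined to sulfur, C3 to oxygen. S4 carries a second oxygen outside the ring, doubly bonded, and it is a stereocentre as drawn. Read on the right, C2 and C3 are the methylene ends of the open-chain diene, with the ethyl group still on C1 and the methyl group still on C5; S4 leaves with O6 and its other oxygen. The ring opens at two places, one on each side of the pair S4 and O6, and both C2 and C3 are released in the same step.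

What the structures leave open is quantitative: the place of the transition state on the path, its height, and the extent of change in the breaking bonds there. Two conventions apply from here on. Unless something else is named, an energy here is an electronic energy at B3LYP-D3(BJ)/def2-SVP in the gas phase and a barrier is counted from the minimum at the reactant end of the path. The path computed for this step runs through the exo saddle point, though the endo one is lower in energy. In addition, the charges are IAO charges and the bond orders are of Wiberg's kind, in the IAO basis.

The atoms to look at on the way up are C2, S4, C3 and O6. 23% of the way along the stretch of the path in which the bonds change, the electronic energy at B3LYP-D3(BJ)/def2-SVP in the gas phase lies 15.0 kcal/mol above the minimum at the reactant end of the path; C2-S4 measures 2.17 Å (bond order 0.60), C3-O6 measures 1.73 Å (0.68).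

Where does the transition state lie? The transition state is reached at 40% of the stretch of the path in which the bonds change.

How high does it stand? The calculation gives a barrier of 19.6 kcal/mol in electronic energy above the minimum at the reactant end of the path at B3LYP-D3(BJ)/def2-SVP in the gas phase, and beside it stands a barrier of 24.8 kcal/mol in electronic energy above the minimum at the reactant end of the path at ωB97M-V/def2-TZVP//B3LYP-D3(BJ)/def2-SVP in the gas phase.

How far have the two breaking bonds changed at that transition state? At the transition state the two breaking bonds stand, on average, at 54% of their change in bond order; under 40% counts as early and over 60% as late, so it is central; the per cent of the stretch measures something else, the place on the way. The path runs in one stage.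

On the other side of the transition state, C2-S4 and C3-O6 are again the bonds to read. 97% of the way along the stretch of the path in which the bonds change, the electronic energy at B3LYP-D3(BJ)/def2-SVP in the gas phase lies 10.5 kcal/mol above the minimum at the reactant end of the path; C2-S4 measures 2.77 Å (bond order 0.10), C3-O6 measures 2.68 Å (0.04). At 97% of that stretch the path is not yet at its end: the energy there lies 4.2 kcal/mol above the minimum at the product end of the path. The calculation gives a reaction energy of 6.3 kcal/mol in electronic energy between the minima at the two ends of the path at B3LYP-D3(BJ)/def2-SVP in the gas phase.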